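Look at `N[C:5]1=[C:9](O)C[CH:4]=[N:2]N1` and read off what stands on the reacting atoms. C5 carries an amino group and is bonded to a ring nitrogen that bears a hydrogen. C9 carries a hydroxyl group and is drawn with a double bond to C5. On the other side of C9 comes a methylene group, and then C4, which bears one hydrogen and is drawn with a double bond to N2. N2 in turn is bonded to the ring nitrogen next to C5, so you have a six-membered ring with two double bonds in it.

Now look at the product, `N[C:5]12N[N:2]1[CH:4]1C[C:9]12O`. What has to happen? The C9-C4 bond forms, which closes a three-membered carbon ring through the methylene group. The C5-N2 bond forms, which closes a three-membered ring of C5 and the two nitrogens. The C5-C9 double bond drops to a single bond, and the C4-N2 double bond drops to a single bond. Which atoms do the work at the saddle point? C5, C9, C4 and N2, and there they form a ring of four atoms.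

How high is the climb to that saddle point, and what does the product cost against the reactant? And how much does the number move when you ask another functional or another basis set? Before any energy, fix the convention: the level is B3LYP-D3(BJ)/def2-SVP in the gas phase and the energies are given in electronic energy, unless something else is named; a barrier is counted from the minimum at the reactant end of the path.

For the climb the calculation gives a barrier of 86.0 kcal/mol in electronic energy above the minimum at the reactant end of the path at B3LYP-D3(BJ)/def2-SVP in the gas phase. For the whole step it gives a reaction energy of 71.5 kcal/mol in electronic energy between the minima at the two ends of the path at B3LYP-D3(BJ)/def2-SVP in the gas phase.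

Take away the dispersion term and keep functional and basis set. The calculation then gives a barrier of 85.3 kcal/mol in electronic energy above the minimum at the reactant end of the path at B3LYP/def2-SVP//B3LYP-D3(BJ)/def2-SVP in the gas phase. Against the starting value, going from B3LYP-D3(BJ)/def2-SVP to B3LYP/def2-SVP//B3LYP-D3(BJ)/def2-SVP, in electronic energy in the gas phase, moves the barrier, counted from the minimum at the reactant end of the path, by 0.7 kcal/mol, which counts as about the same. Between the two ends it gives a reaction energy of 70.7 kcal/mol in electronic energy between the minima at the two ends of the path at B3LYP/def2-SVP//B3LYP-D3(BJ)/def2-SVP in the gas phase.

Now change both the functional and the basis set. What comes out? The calculation gives a barrier of 79.3 kcal/mol in electronic energy above the minimum at the reactant end of the path at M06-2X/def2-TZVP//B3LYP-D3(BJ)/def2-SVP in the gas phase. For the whole step it gives a reaction energy of 61.7 kcal/mol in electronic energy between the minima at the two ends of the path at M06-2X/def2-TZVP//B3LYP-D3(BJ)/def2-SVP in the gas phase. As for the barrier, going from B3LYP-D3(BJ)/def2-SVP to M06-2X/def2-TZVP//B3LYP-D3(BJ)/def2-SVP, in electronic energy in the gas phase, lowers the barrier, counted from the minimum at the reactant end of the path, by 6.6 kcal/mol.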